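Look at the reaction as drawn: `N(C[CH:7]=[CH2:1])(c1onc([c:5]1)C(C)(C)COC)C(=O)[C@H]1N(C(CC1)=O)c1ccc(C(F)(F)F)cc1>>n1oc2N(C[CH:7][CH2:1][c:5]2c1C(COC)(C)C)C(=O)[C@H]1N(C(=O)CC1)c1ccc(cc1)C(F)(F)F`. What sits on and next to the reacting atoms? C5 is a ring carbon of the isoxazole; it bears no hydrogen and carries the unpaired electron. One of its ring neighbours bears the quaternary carbon with two methyl groups and the methoxymethyl group. The other ring neighbour bears the amide nitrogen, and that nitrogen carries the allyl group. In the allyl group, C1 is the terminal methylene carbon, doubly bonded to C7, which bears one hydrogen. Which bonds change? C1-C5 forms, and C1-C7 becomes a single bond. In the product, the unpaired electron stands on C7. The change drawn is an attack of an aryl radical on an allyl group that closes a six-membered ring.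

Now you can ask two things about the transition state. How far apart are the two carbons of the new bond? The computed structure has C1-C5 measuring 2.35 Å at the transition state, against C1-C5 at 1.50 Å at the product end. And what of the double bond? Compare C1-C7 at 1.32 Å at the reactant end of the path with C1-C7 at 1.34 Å at the saddle and C1-C7 at 1.49 Å in the path's last minimum.

How high is the step, then, and where does it finish? For the energies, barriers start from the minimum on the reactant side, as gas-phase free energy (low modes after Grimme, 298 K, 1 atm). The neural network potential OrbMol v2 produced both energies and geometries. The calculation gives this step a barrier of 5.0 kcal/mol. For the step as a whole, it finds a -43.1 kcal/mol reaction energy from start to end of the path. The barrier rests on one starting conformer. The potential imitates ωB97M-V with def2-TZVPD.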